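How high is the barrier for the dichlorophenyl ring to swing through the plane of the pyrazine? We start at the whiteboard with the drawing: `[c:6]1([n:4]c(NCCNc2ccc(cc2)C#N)c[n:3][c:2]1-[c:7]1[nH:11]cc([n:12]1)C)-[c:9]1[cH:10]cc(c[c:8]1[Cl:1])Cl`. The moving part is C6-C9, the bond from the pyrazine carbon C6 to the phenyl carbon C9. No bond forms or breaks: this is a rotation around the bond linking two aromatic rings, through the flat form. We label the neighbours on each side of that bond before anything else. Around C6-C9, C8 bears a chlorine, C10 bears a hydrogen, C2 bears an aryl ring and N4 is bare. The imidazole attaches through C7 and carries a methyl group, and the far edge of the pyrazine holds an ethylene chain between amine nitrogens, ending in a cyanophenyl ring that we leave out of the story. A neural network potential named OrbMol v2 provided the coordinates and energies.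

The forecaster, with only the drawing and the motion in hand, took this passage for the easier of the possible ways through, with the bulky chlorine beside N4, which carried no hydrogen, and the small H10 towards the crowded C2 side. Even so, the forecaster reasoned, the chlorine and the lone pair on N4 repelled each other at short range, and H10 pressed against C7. The imidazole, the forecaster argued, could not stay near coplanar with the pyrazine and had to twist well out of plane, letting H10 slide along its face rather than its edge. That twist gave up some conjugation between imidazole and pyrazine and added to the barrier, while the phenyl ring regained a little conjugation when flat and offset part of the strain. At the start the forecaster pictured the phenyl ring strongly twisted yet short of perpendicular, held there by the ortho chlorine and the imidazole, with some conjugation and a contact between the imidazole and the phenyl face pulling the angle in a little. An ortho chlorine facing a nitrogen suggested a modest barrier to the forecaster, and the adjacent imidazole lifted it moderately.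

We now set the calculation beside that forecast, beginning with the energies. Values are gas-phase electronic energy, measured from the first minimum. The calculation returns a 14.5 kcal/mol barrier. A single initial conformer stands behind the barrier. The guess for the barrier, 8.5 kcal/mol, ended up 6.0 kcal/mol too low. Counted from the start, the final form is 2.5 kcal/mol higher, and the same profile gives 12.0 kcal/mol for the reverse step.

Then we trace the path on the board. At the transition state C2 faces C10 and N4 faces C8. The passage with C2 facing C8 was not computed. The twist of one ring against the other goes from about 55° before the turn to 9° at the transition state and to about 60° after the turn. The guess for the twist at the start, 60°, lay about 5° too wide. The dihedral angle C2-C6-C9-C8 is 167° at the saddle, and before the turn C6-C9 is 1.48 Å, at the saddle point 1.50 Å, after the turn 1.49 Å. We then mark the contacts on both edges of the moving bond. On the edge where C2 faces C10, the closest contact at the transition state is N12···H10 at 1.95 Å, and at the saddle point, where N4 meets C8, N4···Cl1 is down to 2.81 Å. C7-C2 turns as well on the way. The potential approximates ωB97M-V/def2-TZVPD.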